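`CCc1ccc[n:1][c:6]1[N:3]=[N+:9]=[N-:2]>>CCc1ccc[n:1]2[c:6]1[n:3][n:9][n:2]2`

`c1cc(-c2ccoc2)[c:6]([N:3]=[N+:9]=[N-:2])[n:1]c1>>c1cc(-c2ccoc2)[c:6]2[n:3][n:9][n:2][n:1]2c1`

Each of the two reactions drawn here, read from left to right, is an azide-tetrazole ring closure.

One group separates the two drawings: the ring substituent is an ethyl group in the ethyl member and a 3-furyl group, a five-membered ring holding one oxygen, in the 3-furyl member. Everything else is shared, so I can describe both at once. Each reactant is a pyridine ring with ring nitrogen N1 and an azide chain on C6: N3 is attached to C6, then comes the central N9, then the terminal N2. C6 has two ring neighbours, N1 and the carbon bearing the varied group. The group therefore sits next to C6 and two bonds from N1, on a ring carbon that gains no bond, and it stays there in the product. Both reactions draw one new bond, N1-N2, and no bond breaks. C6-N3, drawn single in the azide, gains double-bond character in the new ring. Each product is bicyclic: a five-membered tetrazole ring, four nitrogens and one carbon, fused to the six-membered pyridine ring. N1 and C6 are the shared atoms, and N3, N9 and N2 complete the new ring.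

A gap is called only where it is larger than 1.0 kcal/mol; the zero of both barriers is the reactant at its lowest located minimum; one set of geometries, from B3LYP-D3(BJ)/def2-SVP, serves both levels; every barrier below is an electronic energy in the gas phase.

At B3LYP/def2-SVP, the ethyl member has a barrier of 20.0 kcal/mol and the 3-furyl member one of 19.0 kcal/mol; the gap, 1.0 kcal/mol, is too close to call.

At B3LYP-D3(BJ)/def2-SVP the calculation gives 19.5 kcal/mol for the ethyl member and 18.4 kcal/mol for the 3-furyl member; between the two lies a gap of 1.1 kcal/mol, the 3-furyl member being the lower.

The change from B3LYP/def2-SVP to B3LYP-D3(BJ)/def2-SVP moves the ethyl member's barrier by -0.5 kcal/mol and the 3-furyl member's by -0.6 kcal/mol; the gap, the 3-furyl member's barrier less the ethyl member's, goes from -1.0 kcal/mol to -1.1 kcal/mol: a move of 0.1 kcal/mol.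

With 424 pairs of 368 reactions of this class counted, a single barrier moves by a median of 0.6 kcal/mol, the gap of a pair by a median of 0.1 kcal/mol, signs left aside; eight of ten gaps keep within 0.1 kcal/mol; among the 86 pairs with a called gap at B3LYP/def2-SVP the order is the same at B3LYP-D3(BJ)/def2-SVP for 79, the other way round for none and too close to call for 7; this pair is one of those counted.

Turning to a further pair of the class, what the gap is at B3LYP/def2-SVP serves as the estimate at B3LYP-D3(BJ)/def2-SVP, and 0.1 kcal/mol is what eight of ten keep within; against a gap's 0.1 kcal/mol, a barrier's own median move is 0.6 kcal/mol: twice as much or more; how true either level is lies outside these numbers.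

This pair's gap moves by 0.1 kcal/mol, within the 0.1 kcal/mol that eight of ten keep; the order of the two is too close to call at B3LYP/def2-SVP and called at B3LYP-D3(BJ)/def2-SVP, with the 3-furyl member the lower.

How often such an estimate holds was counted on some computed cases of the class; for further cases it may hold less often.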